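The bonds to be made in `C[c:1]1[n:4][cH:2][cH:7][n:9][n:10]1.CCC[CH:11]=[CH2:5]>>CCC[C@@H:11]1[C@:1]2(C)[N:4]=[CH:2][C@@H:7]([N:9]=[N:10]2)[CH2:5]1` are C1-C11 and C7-C5, and none is drawn as breaking. As drawn, from left to right, this step is a Diels-Alder reaction of an azine with an alkene. The azine is a six-membered ring of three nitrogens and three carbons, running C1, N4, C2, C7, N9, N10 and back to C1. C1 stands between N4 and N10 and carries the methyl group. C2 and C7 each carry one hydrogen. Going round the ring either way, two atoms lie between C1 and C7, and these two carbons are the azine's reacting atoms. The alkene is a chain of five carbons with its double bond at the end: C5 is the methylene end, and C11 bears one hydrogen and a propyl group. As drawn, the propyl-bearing C11 is joined to the methyl-bearing C1, and the methylene C5 is joined to C7, which carries hydrogen. All six ring bonds of the azine change. C1-N4, C1-N10, C2-C7 and N9-C7 each drop to a single bond, while N4-C2 and N10-N9 each rise to a double bond. In the alkene, C11-C5 drops to a single bond. The product is a bicycle with C1 and C7 as its bridgeheads, linked by three two-atom bridges: N4-C2, N10-N9 and C11-C5. C1 now bears the methyl group, N4, N10 and C11; C7 bears its hydrogen, C2, N9 and C5. C1, C7 and C11 are drawn as stereocentres. Geometries from B3LYP-D3(BJ)/def2-SVP; on them electronic energies in the gas phase, barriers from the separated molecules. Between B3LYP-D3(BJ)/def2-SVP and ωB97M-V/def2-TZVP this step's barrier moves by +3.5 kcal/mol: from 16.8 kcal/mol to 20.3 kcal/mol. Over 221 steps of the class, computed alike, that change has a median of +4.2 kcal/mol; its middle eight tenths run from +3.2 kcal/mol to +6.0 kcal/mol: this step lies inside that span. In eight of ten or more of these steps the class's median, added to the barrier at B3LYP-D3(BJ)/def2-SVP, gave the barrier at ωB97M-V/def2-TZVP to within 1.8 kcal/mol: on a next step of the class computed alike allow for that much. For this step the sum is 21.0 kcal/mol and the barrier at ωB97M-V/def2-TZVP 20.3 kcal/mol: 0.7 kcal/mol apart, within the allowance.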